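`CN1c2ccccc2[C:1](=[O:6])C[C@@H]1c1ccccc1.[FeH2:4]<-1<-2(<-[C-]#[O+])<-[P:7](C(C)C)(CC[NH:9]1CC[P:5]2(C(C)C)C(C)C)C(C)C`

The hydrides H4a and H4b sit on Fe4 in the step `CN1c2ccccc2[C:1](=[O:6])C[C@@H]1c1ccccc1.[FeH2:4]<-1<-2(<-[C-]#[O+])<-[P:7](C(C)C)(CC[NH:9]1CC[P:5]2(C(C)C)C(C)C)C(C)C>>CN1c2ccccc2[C@H:1]([O-:6])C[C@@H]1c1ccccc1.[FeH+:4]<-1<-2(<-[P:5](C(C)C)(CC[NH:9]2CC[P:7]1(C(C)C)C(C)C)C(C)C)<-[C-]#[O+]`. At the start Fe4 holds carbon monoxide and an amine pincer with two diisopropylphosphino arms. At the start the two drawn molecules make up one complex. The ketone partner carries C1 and O6 in a ring fused to a benzene ring, and the same ring holds a methylated nitrogen and a phenyl group on the carbon bonded to that nitrogen. What happens here is the shift of a hydride from a pincer complex of iron to a carbonyl group, as far as the ion pair. By the drawing, C1-H4a forms while Fe4-H4a breaks. Both energies and geometries come from the neural network potential OrbMol v2. All three points were calculated as singlets.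

The forecaster had the drawing, the kind of step, the method and a note on the starting form, but no number. The forecaster reasoned that the hydrides H4a and H4b, set opposite each other, each weakened the bond to the other, and that the strong donors of the pincer made H4a very hydridic. It judged that the carbon monoxide opposite N9 took back some density without taming this much. It expected H9 to hold O6 by a hydrogen bond as charge built there, and it took this as the main stabilising feature both at the transition state and after the step, one that kept the pair tightly bound. The forecaster reasoned that the ring nitrogen, donating through the arene, made the ketone a weaker acceptor than a simple aryl ketone, and that the ring and the isopropyl groups hindered C1, and it expected both effects to raise the barrier moderately. It expected an uphill step, as the end separated charge in the gas phase and left a cation with an open site, though it judged that the hydrogen bond and electrostatic attraction limited the cost. From an uphill step it reasoned towards a somewhat late saddle point, with H4a noticeably off the metal and the forming bond to C1 still long.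

OrbMol v2 approximates ωB97M-V/def2-TZVPD, and a small network taught at this level on like steps corrected the electronic energies. Zero-point energy is left out of the electronic energies, and a hydrogen moves in this step. Gas-phase electronic energy is meant, measured from the starting form. The step passes through a saddle point 10.4 kcal/mol above the start. A single conformer and arrangement of the partners was followed, and a lower one is not ruled out. The guess for the barrier, 13.0 kcal/mol, was 2.6 kcal/mol too high. The end lies 8.3 kcal/mol above the start, which leaves a return barrier of 2.1 kcal/mol. On the end minus the start the forecaster offered 7.0 kcal/mol, which is 1.3 kcal/mol too low. One barrier of the step, forward or back, is near the error of the method.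

C1-H4a is 1.57 Å at the saddle. On C1-H4a at the saddle the forecaster gave 1.55 Å, which is 0.02 Å too short. Fe4-H4a is 1.66 Å at the saddle point. On Fe4-H4a at the transition state the forecaster offered 1.70 Å, which is 0.04 Å too long. O6···H9 is 1.98 Å at the transition state, and N9-H9 is 1.03 Å at the saddle. O6-C1 is 1.26 Å at the transition state. H9 stays on N9, and at the end it holds O6 in an ion pair, and its own move was not followed. The drawing omits it, but at the end H4a is still held by Fe4 as well. Fe4-N9 is 2.07 Å at the transition state, and Fe4-P5 is 2.22 Å in the transition state. At the saddle point Fe4-P7 stands at 2.20 Å, and at the transition state Fe4-H4b reads 1.53 Å. No bond lengths are given for the start and the end, as too few were checked. The earlier and later steps of the cycle were not calculated.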